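`CO[C-:7]([CH:6]=[CH2:1])[N+:5]#[C:3]C>>CO[C:7]1=[CH:6][CH2:1][C:3](C)=[N:5]1`

`C[C:3]#[N+:5][C-:7](c1cccc(C#N)c1)[CH:6]=[CH2:1]>>C[C:3]1=[N:5][C:7](c2cccc(C#N)c2)=[CH:6][CH2:1]1`

Each of the two reactions drawn here, read from left to right, is a 1,5-electrocyclisation of a C-vinyl nitrile ylide.

Both the methoxy member and the 3-cyanophenyl member start from the same open chain: a methyl group on C3, a triple bond from C3 to N5 with a positive formal charge on N5, then C7 with a negative formal charge, and on C7 a vinyl unit made up of C6 and the terminal methylene carbon C1. One new bond forms, C3-C1, and no bond breaks. C7-C6 rises to a double bond. C6-C1 drops to a single bond. The link between C3 and N5 is drawn triple on the left and double on the right. The one group that differs sits on C7: in the methoxy member it is a methoxy group joined through oxygen, and in the 3-cyanophenyl member a benzene ring joined through a ring carbon and bearing a cyano group meta to that carbon. C7 is neither end of the new bond; it stands two bonds from C3 by way of N5 and two bonds from C1 by way of C6. Each product is a neutral five-membered ring of C1, C6, C7, N5 and C3, with the methyl group on C3 and the varied group on C7.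

Both members' barriers are counted from the reactant at its lowest located minimum; a gap is called only where it is larger than 1.0 kcal/mol; one set of geometries, from B3LYP-D3(BJ)/def2-SVP, serves both levels; all barriers here are electronic energies in the gas phase.

The methoxy member's barrier stands at 10.1 kcal/mol and the 3-cyanophenyl member's at 11.5 kcal/mol at B3LYP-D3(BJ)/def2-SVP, a gap of 1.4 kcal/mol with the methoxy member as the lower.

At ωB97M-V/def2-TZVP the barrier is 7.8 kcal/mol for the methoxy member and 8.8 kcal/mol for the 3-cyanophenyl member; with 1.0 kcal/mol between the two, the barriers are too close to call.

The barriers move by -2.3 kcal/mol for the methoxy member and by -2.7 kcal/mol for the 3-cyanophenyl member between B3LYP-D3(BJ)/def2-SVP and ωB97M-V/def2-TZVP; with its sign, as the 3-cyanophenyl member's barrier less the methoxy member's, the gap reads +1.4 kcal/mol and then +1.0 kcal/mol: a move of 0.4 kcal/mol.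

Across 112 counted pairs of 98 reactions in this class, a single barrier moves by a median of 2.3 kcal/mol, the gap of a pair by a median of 0.4 kcal/mol, signs left aside; eight of ten gaps keep within 0.8 kcal/mol; 57 of the pairs have a gap that is called at B3LYP-D3(BJ)/def2-SVP: at ωB97M-V/def2-TZVP the order is kept in 44 of these, turned round in none and too close to call in 13; this pair is one of those counted.

Turning to a further pair of the class, the gap at ωB97M-V/def2-TZVP is estimated as the gap at B3LYP-D3(BJ)/def2-SVP, plus or minus 0.8 kcal/mol in eight cases of ten; a single barrier is another matter: its median move, 2.3 kcal/mol, is at least twice the gap's, 0.4 kcal/mol; what is counted is how the change of level carries through a pair, not the error of either level.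

This pair's gap moves by 0.4 kcal/mol, within the 0.8 kcal/mol that eight of ten keep; the pair's order, called at B3LYP-D3(BJ)/def2-SVP, comes too close to call at ωB97M-V/def2-TZVP.

How often such an estimate holds was counted on some computed cases of the class; for further cases it may hold less often.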